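`O=c1o[cH:9][cH:5][cH:1][c:7]1Cl.COB(OC)[C:2]#[CH:8]>>COB(OC)[C:2]1=[CH:8][C@@H:9]2OC(=O)[C@@:7]1(Cl)[CH:1]=[CH:5]2`

`O=c1o[cH:9][cH:5][cH:1][c:7]1C(F)(F)F.COB(OC)[C:2]#[CH:8]>>COB(OC)[C:2]1=[CH:8][C@H:9]2OC(=O)[C@:7]1(C(F)(F)F)[CH:1]=[CH:5]2`

Each of the two reactions drawn here, read from left to right, is a Diels-Alder reaction of a 2-pyrone with an alkyne.

Same in the chloro member and the trifluoromethyl member: the alkyne, a terminal one, with C8 carrying hydrogen and C2 carrying a boron atom that has two methoxy groups on it. Same as well: the skeleton of the other partner, a six-membered ring made up of the ring oxygen, the carbonyl carbon next to it, and C9, C5, C1 and C7 in a row. C9 is bonded to the ring oxygen and carries hydrogen; C7 is bonded to the carbonyl carbon. The diene is the four-carbon run C7, C1, C5, C9.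

Two bonds form, C7-C2 and C9-C8, joining the ends of the diene to the two alkyne carbons. No bond is drawn as breaking. Inside the ring, C1-C5 rises to a double bond, and C7-C1 and C5-C9 each drop to a single bond. C2-C8 goes from triple to double.

The one change sits on C7: the chloro member has a chlorine atom there, the trifluoromethyl member a carbon bearing three fluorines. The group therefore stands directly on a reacting atom, one end of the new bond C7-C2.

Each product is a bridged bicyclic lactone with C7 and C9 as bridgeheads, linked by three two-atom bridges: C2 and C8, with boron on C2; C1 and C5; the carbonyl carbon and the ring oxygen. The varied group stays on C7.

For either member a barrier is the height above the separated molecules; one set of geometries, from B3LYP-D3(BJ)/def2-SVP, serves both kinds of energy, and the harmonic frequencies come from there too; two barriers that lie 1.0 kcal/mol or less apart count as too close to call; the barriers are given at B3LYP-D3(BJ)/def2-SVP, in the gas phase, all of them; a free energy here means 298.15 K and an ideal gas at 1 atm for every molecule; two freely moving molecules have become one body at the saddle point, which trades translation and rotation for vibration, and the free energy counts this trade where the electronic energy does not. The chloro member's barrier stands at 11.8 kcal/mol and the trifluoromethyl member's at 12.4 kcal/mol in electronic energy: 0.6 kcal/mol apart, and so too close to call. In free energy one finds a barrier of 26.5 kcal/mol for the chloro member and of 27.7 kcal/mol for the trifluoromethyl member: the two lie 1.2 kcal/mol apart, and the chloro member has the lower barrier. Between electronic energy and free energy the two barriers move by +14.7 kcal/mol (the chloro member) and +15.3 kcal/mol (the trifluoromethyl member); with its sign, as the trifluoromethyl member's barrier less the chloro member's, the gap reads +0.6 kcal/mol and then +1.2 kcal/mol: a move of 0.6 kcal/mol. Among 533 counted pairs that 315 reactions of the class form, the same change of the kind of energy moves a barrier by 13.3 kcal/mol in the median and a pair's gap by 0.6 kcal/mol, sizes without sign; eight of ten gaps move by 1.9 kcal/mol or less; 344 of the pairs have a gap that is called in electronic energy: in free energy the order is kept in 265 of these, turned round in 4 and too close to call in 75; the count takes in this pair too. Where a further pair of the class comes in, take the gap in electronic energy as the estimate of the gap in free energy, usually to within 1.9 kcal/mol; a single barrier is another matter: its median move, 13.3 kcal/mol, is at least twice the gap's, 0.6 kcal/mol; these numbers leave aside how near the harmonic treatment comes to the truth. The gap of this pair moves by 0.6 kcal/mol, which lies within the 1.9 kcal/mol that covers eight cases of ten; too close to call in electronic energy, the pair's order is called in free energy: the chloro member has the lower barrier.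

How often such an estimate holds was counted on some computed cases of the class; for further cases it may hold less often.

The electronic barriers are better taken from ωB97M-V/def2-TZVP, which on the same geometries gives 18.5 kcal/mol for the chloro member and 19.5 kcal/mol for the trifluoromethyl member.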